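`C[N:3](C)[C@@:6]1(CC2CCCC2)[N:8]=[N:4]1`

Two bonds, C6-N8 and C6-N4, carry the change in the reaction `C[N:3](C)[C@@:6]1(CC2CCCC2)[N:8]=[N:4]1>>C[N:3](C)[C:6]CC1CCCC1.[N:8]#[N:4]`. As drawn, from left to right, this step is a loss of dinitrogen from a diazirine to a carbene. The reactant `C[N:3](C)[C:6]1(CC2CCCC2)[N:8]=[N:4]1` contains a three-membered ring of one carbon and two nitrogens. The ring carbon is C6, and the ring nitrogens N8 and N4 are joined to each other by a double bond. Each of these two nitrogens has C6 and its ring partner as its sole neighbours, and neither bears a substituent or a hydrogen. Outside the ring, C6 bears a dimethylamino group through N3 and a methylene group that links it to a cyclopentane ring. On the product side stand two separate molecules. C6-N8 and C6-N4 both break in the same step, and the three-membered ring is gone with them. Neither bond is replaced by a new link between atoms that were apart in the reactant. One product is the carbene `C[N:3](C)[C:6]CC1CCCC1`, in which C6 is the carbene carbon and carries no formal charge. The other is dinitrogen, `[N:8]#[N:4]`, which consists of N8 and N4 alone. Between these two atoms, N8-N4 rises from the double bond of the ring to a triple bond. In this class one molecule becomes two; the geometries, the harmonic frequencies and the energies all come from one level, B3LYP-D3(BJ)/def2-SVP in the gas phase; both reaction energies are taken between the separate, relaxed molecules of the two sides, the reactant side's energy being taken off the product side's. In electronic energy the reaction energy is -14.1 kcal/mol, with zero-point energy -17.2 kcal/mol: this step's correction comes to -3.1 kcal/mol. Splitting one molecule into two turns some vibrations into free motion; each vibration holds zero-point energy even at absolute zero, and the product side carries less of that energy. Over all 8,144 computed steps in which one molecule becomes two, whatever their class, none larger than 24 non-hydrogen atoms, the corrections centre on a median of -3.8 kcal/mol, with four in five between -5.0 kcal/mol and -2.4 kcal/mol; for any such step of a class not counted here: take 3.8 kcal/mol off its electronic reaction energy; margin 1.4 kcal/mol. In this one class 107 steps are counted: median correction -4.1 kcal/mol, four fifths of them between -4.4 kcal/mol and -3.2 kcal/mol; this step's own correction lies over that range. With the class known, take 4.1 kcal/mol off a further step's electronic reaction energy to get the one with zero-point energy, with a margin of 0.9 kcal/mol (how far that range reaches from its median); such a margin covers the correction alone and says nothing of how accurate either reaction energy is. Here the rule by the count of molecules yields -17.9 kcal/mol and the calculation -17.2 kcal/mol: a gap of 0.7 kcal/mol, inside that rule's margin of 1.4 kcal/mol. By the class's rule the estimate is -14.1 kcal/mol less 4.1 kcal/mol, or -18.2 kcal/mol: a gap of 1.0 kcal/mol to the computed -17.2 kcal/mol, outside that rule's margin of 0.9 kcal/mol; here the coarser rule comes nearer. B3LYP-D3(BJ)/def2-SVP puts this step's electronic reaction energy too high: on the same geometries ωB97M-V/def2-TZVP gives -20.2 kcal/mol.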